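Which bonds have to be made and which have to be broken in `C[SiH:1](C)[O:9]/[CH:7]=[CH:2]\[C:4](c1cc(F)cc(F)c1)=[O:3]>>C[SiH:1](C)[O:3]/[C:4](c1cc(F)cc(F)c1)=[CH:2]\[CH:7]=[O:9]`? The step drawn here, read from left to right, is a 1,5-shift of a silyl group between the two oxygens of a silyl enol ether of a 1,3-dicarbonyl compound. You can answer from the labels: O3-Si1 forms and O9-Si1 breaks, and those are the two bonds that appear or vanish as drawn. What is silicon carrying through all this? Si1 bears two methyl groups and one hydrogen, and these three stay on it on both sides of the arrow. Now look at the reactant. O9 is the oxygen that holds the silyl group, and it sits on C7. C7 bears one hydrogen and is joined by a double bond to C2, which also bears one hydrogen. C2 is joined by a single bond to C4, and C4 is a ketone carbon with O3 as its carbonyl oxygen. The third bond at C4 goes to a phenyl ring with a fluorine atom at each of the two meta positions. As drawn, O9 and C4 stand on the same side of the double bond between C7 and C2. Read along the chain O9, C7, C2, C4, O3 and you have five atoms, with silicon on one end in the reactant and on the other end in the product. What happens to the bonds of that chain? C7-O9 rises to a double bond, C2-C7 drops to a single bond, C4-C2 rises to a double bond, and O3-C4 drops to a single bond. Where does that leave you in the product? C7 is now an aldehyde carbon, and C4 carries the silyl ether oxygen O3 beside its aryl ring, with O3 and C7 on the same side of the new double bond. Both barriers count from the reactant at its lowest located minimum, at B3LYP-D3(BJ)/def2-SVP, with geometries and harmonic frequencies of that level, as an ideal gas at 298.15 K and 1 atm; in this class one molecule passes through the saddle point. A Gibbs free energy of activation adds to the electronic barrier the changes in zero-point energy, thermal enthalpy and, times minus the temperature, entropy. 7.9 kcal/mol in electronic energy, 10.1 kcal/mol in free energy: a correction of +2.2 kcal/mol. One molecule keeps its translation and nearly all its rotation: the entropy term alone comes to +3.0 kcal/mol. 106 reactions counted for the class: a median correction of +1.2 kcal/mol, four in five between +0.4 kcal/mol and +2.2 kcal/mol; here it lies at the upper end of that range. A margin of 1.0 kcal/mol around the electronic barrier plus 1.2 kcal/mol took in at least four in five of these reactions: keep it for a further reaction. For this reaction the sum is 9.1 kcal/mol, the computed barrier 10.1 kcal/mol: a gap of 1.0 kcal/mol, inside the margin.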